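Take the groups before anything else. In `CC(=O)O[C:6]1=[CH:2][O:8][C:1]1(C)C>>CC(=O)O[C:6]([CH:2]=[O:8])=[C:1](C)C`, C6 carries the acetoxy group, C1 carries two methyl groups, and C2 carries one hydrogen and is bonded to the ring oxygen O8. The ring of the reactant has four atoms. What must change to reach the right-hand side? O8-C1 breaks. C6-C1 rises to a double bond, and O8-C2 rises to a double bond as well. C2-C6 drops to a single bond. In the product, C2 and O8 make up a formyl group on C6, which keeps the acetoxy group, and C1 keeps both methyl groups. As drawn, from left to right, this step is a four-electron ring opening of a 2H-oxete.

So how high is the barrier of this step? And when one saddle point can be quoted as several correct numbers, which of them do you mean? Let us begin with the bare electronic energy. Here, energies are given in electronic energy at ωB97M-V/def2-TZVP//B3LYP-D3(BJ)/def2-SVP in the gas phase, unless something else is named, and a barrier is counted from the reactant at its lowest located minimum. The calculation finds a 27.1 kcal/mol barrier in electronic energy above the reactant at its lowest located minimum at ωB97M-V/def2-TZVP//B3LYP-D3(BJ)/def2-SVP in the gas phase.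

What happens when you move to the next kind of energy? You now read a 25.1 kcal/mol barrier in electronic energy with zero-point energy above the reactant at its lowest located minimum at ωB97M-V/def2-TZVP//B3LYP-D3(BJ)/def2-SVP in the gas phase. At the level of the geometry, going from electronic energy to electronic energy with zero-point energy at B3LYP-D3(BJ)/def2-SVP in the gas phase lowers the barrier, counted from the reactant at its lowest located minimum, by 2.0 kcal/mol.

And enthalpy? For this kind, you have a 25.3 kcal/mol barrier in enthalpy above the reactant at its lowest located minimum at ωB97M-V/def2-TZVP//B3LYP-D3(BJ)/def2-SVP in the gas phase. Likewise, going from electronic energy to enthalpy at B3LYP-D3(BJ)/def2-SVP in the gas phase lowers the barrier, counted from the reactant at its lowest located minimum, by 1.8 kcal/mol.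

Free energy is the next stop on our way, and here the step shows a 24.7 kcal/mol barrier in free energy (harmonic, 1 atm) above the reactant at its lowest located minimum at ωB97M-V/def2-TZVP//B3LYP-D3(BJ)/def2-SVP in the gas phase. The matching shift is just as easy to state: going from electronic energy to free energy (harmonic, 1 atm) at B3LYP-D3(BJ)/def2-SVP in the gas phase lowers the barrier, counted from the reactant at its lowest located minimum, by 2.4 kcal/mol.

What about the treatment of the low modes? Now you get a 24.8 kcal/mol barrier in free energy (low modes after Grimme, 1 atm) above the reactant at its lowest located minimum at ωB97M-V/def2-TZVP//B3LYP-D3(BJ)/def2-SVP in the gas phase. In the same way, going from electronic energy to free energy (low modes after Grimme, 1 atm) at B3LYP-D3(BJ)/def2-SVP in the gas phase lowers the barrier, counted from the reactant at its lowest located minimum, by 2.3 kcal/mol.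

That leaves the standard state. A standard state is the fixed reference concentration of the dissolved species to which a free energy refers. Change it, and you read a 24.7 kcal/mol barrier in free energy (harmonic, 1 M) above the reactant at its lowest located minimum at ωB97M-V/def2-TZVP//B3LYP-D3(BJ)/def2-SVP in the gas phase. With the other treatment of the low modes, the computed value is a 24.8 kcal/mol barrier in free energy (low modes after Grimme, 1 M) above the reactant at its lowest located minimum at ωB97M-V/def2-TZVP//B3LYP-D3(BJ)/def2-SVP in the gas phase.

Now turn to the zero of the count. From where do you measure? The minimum at the reactant end of the path is a starting point of its own, and from there the step has a 27.1 kcal/mol barrier in electronic energy above the minimum at the reactant end of the path at ωB97M-V/def2-TZVP//B3LYP-D3(BJ)/def2-SVP in the gas phase.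

Where does the step lead? The step has a reaction energy of -23.8 kcal/mol in electronic energy between the minima at the two ends of the path at ωB97M-V/def2-TZVP//B3LYP-D3(BJ)/def2-SVP in the gas phase. The step shows a reaction energy of -27.3 kcal/mol in electronic energy between the minima at the two ends of the path at B3LYP-D3(BJ)/def2-SVP in the gas phase.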